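Notes to self on the ring expansion `C1N[CH2:5][C:3]1(C[CH:4]=[O:9])[OH:1]>>C1N[CH2:5][CH:4]([OH:9])C[C:3]1=[O:1]`. What the forecaster could see: the two drawn structures, the list of bonds that change, the level and the medium. What it could not see: any number from the calculation.

The structures, read plainly. The reactant `[O:9]=[CH:4]C[C:3]1([OH:1])CN[CH2:5]1` has a four-membered ring that holds the nitrogen, C5 and C3. C3 carries the hydroxyl group made of O1 and H1, and a side chain whose aldehyde group is C4 and O9. The product `[O:1]=[C:3]1CN[CH2:5][CH:4]([OH:9])C1` has a six-membered ring. Between the two pictures C4-C5 forms and C5-C3 breaks. O9-H1 forms and O1-H1 breaks. C3-O1 rises to a double bond, and C4-O9 drops to a single bond. The reacting atoms C5, C3, O1, H1, O9 and C4 make a ring of six at the saddle point.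

Now the forecast. The forecaster reasoned that a saturated carbon should migrate poorly in such a cyclic array, because it would have to be partly bonded to two carbons at once. It thought that the nitrogen on C5 would help only a little. It expected the opening of the small ring and the accompanying hydrogen transfer to bring the cost below that of a plain unassisted alkyl shift. For the geometry, the forecaster pictured C5 roughly equally distant from its old and new partners, and it expected the new bond to be slightly the longer of the two. The forecaster argued that the energy released should pull the saddle point toward the reactant side, and that the need to build bonding to C4 should hold it back from there. Its guess for the position was therefore central.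

Then the calculation, geometry first. The saddle point shows 2.23 Å for C4-C5 and 1.44 Å for O9-H1 and 2.20 Å for C5-C3 and 1.08 Å for O1-H1 at the transition state. A convention before the next numbers: by bond order is meant the Wiberg bond order in the IAO basis, by charge the IAO charge, at B3LYP-D3(BJ)/def2-SVP on the data set's geometries. For the two carbon-carbon bonds the calculation gives a C4-C5 bond order of 0.37 at the transition state and a C5-C3 bond order of 0.32. On how far each has come: C4-C5 has made 39% of its change in bond order, and C5-C3 has made 66% of its change in bond order. For the hydrogen's two bonds: O9-H1 has made 29% of its change in bond order, and O1-H1 has made 30% of its change in bond order. As an overall figure, on average the four forming and breaking bonds stand at 41% of their change in bond order.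

For the energies, note that energies are given in electronic energy at B3LYP-D3/TZVP in the gas phase, unless something else is named, and a barrier is counted from the reactant as the data set optimised it on its own. The energies are the RGD1 data set's own, at B3LYP-D3/TZVP; the set assigned the saddle point to this reaction with a trained classifier and reports no path followed from it at a DFT level; bond orders and charges are ours, at B3LYP-D3(BJ)/def2-SVP on the data set's geometries. The calculation gives a barrier of 47.1 kcal/mol in electronic energy at B3LYP-D3/TZVP in the gas phase (above the reactant as the data set optimised it on its own). Between the two sides it gives a reaction energy of -22.3 kcal/mol in electronic energy at B3LYP-D3/TZVP in the gas phase (between the molecules of the two sides, each as the data set optimised it on its own). For the back reaction it gives a reverse barrier of 69.4 kcal/mol in electronic energy at B3LYP-D3/TZVP in the gas phase (above the product as the data set optimised it on its own).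

Verdicts, guess by guess. On the forming carbon-carbon bond: the blind forecast of 2.15 Å for C4-C5 at the transition state came out 0.08 Å too short, which counts as a hit. On the breaking one: the forecast of 2.10 Å for C5-C3 came out 0.10 Å too short, which counts as a hit. On the position of the saddle point: the blind forecast that the transition state would be central holds: this is a central transition state. On the energy: the blind forecast of 38.0 kcal/mol for the barrier in electronic energy at B3LYP-D3/TZVP in the gas phase (above the reactant as the data set optimised it on its own) came out 9.1 kcal/mol too low.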